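A: Take the amino member as drawn, `C/[N:4]=[C:8](C)/[C:9](N)=[CH:2]\N`. N4 bears a methyl group, C8 bears a methyl group, C2 bears an amino group and a hydrogen. C9 sits between C8 and C2 and bears a second amino group.

B: And the hydrogen member?

A: `C/[N:4]=[C:8](C)/[CH:9]=[CH:2]\N`. Everything is as before, except that C9 bears a hydrogen. In both, C2-N4 forms and a four-membered ring results, for instance `C[N:4]1[C:8](C)=[C:9](N)[C@@H:2]1N`. C9-C2 drops to a single bond, C8-N4 drops to a single bond, and the bond between C8 and C9 rises to a double bond.

B: The varied group stands on C9, then. C9 takes no part in the new bond, but it is bonded to C2, which does.

A: Right, one atom off the closing bond and inside the ring of four reacting atoms.

B: What would one expect from the structures alone?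

A: The forecaster reasoned that the amino group on C9 would add delocalisation to the flat reactant chain. It thought that this would hold the reactant down against a twisted transition state with interrupted conjugation. The forecaster also argued that the group would be pressed against its neighbours on C8 and C2 in the ring. It expected both effects to be weak, since C9 forms no bond. The forecaster expected the hydrogen member to have the lower barrier, with a narrow gap.

B: Conventions before any energy, please.

A: For what comes now, the level is B3LYP-D3/TZVP in the gas phase and the energies are given in electronic energy, unless something else is named; a barrier is counted from the reactant as the data set optimised it on its own. The energies are the RGD1 data set's own, at B3LYP-D3/TZVP; the set assigned each saddle point to its reaction with a trained classifier and reports no path followed from any of them at a DFT level; bond orders and charges are ours, at B3LYP-D3(BJ)/def2-SVP on the data set's geometries.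

B: Which member, then?

A: On the two barriers: the blind forecast that the hydrogen member would have the lower barrier does not hold: the barrier in electronic energy at B3LYP-D3/TZVP in the gas phase (above the reactant as the data set optimised it on its own) for the amino member, 45.1 kcal/mol, is lower than that for the hydrogen member, 51.5 kcal/mol.

B: And the separation?

A: As to its size, the blind forecast of 2.0 kcal/mol for the gap by which the hydrogen member would lie below the other, both barriers taken in electronic energy at B3LYP-D3/TZVP in the gas phase (above the reactant as the data set optimised it on its own), came out 8.4 kcal/mol too large. Stated from one member to the other, the barrier in electronic energy at B3LYP-D3/TZVP in the gas phase (above the reactant as the data set optimised it on its own) of the amino member lies 6.4 kcal/mol below that of the hydrogen member.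

B: Where do the two saddle points stand between reactant and product?

A: A word on the analysis: the charges are IAO charges and the bond orders are of Wiberg's kind, in the IAO basis, at B3LYP-D3(BJ)/def2-SVP on the data set's geometries. By that measure, the transition state is early in both members.

B: And the product side of each step?

A: In the calculation, the reaction energy in electronic energy at B3LYP-D3/TZVP in the gas phase (between the molecules of the two sides, each as the data set optimised it on its own) for the amino member, 21.6 kcal/mol, is lower than that for the hydrogen member, 28.8 kcal/mol.

B: Now the two atoms of the new bond. N4 is the one remote from the change.

A: At the nitrogen, the charge on N4 at the transition state of the hydrogen member, -0.37 e, and that at the transition state of the amino member, -0.36 e, are about the same.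

B: C2 is the neighbour of C9.

A: At that carbon, the charge on C2 at the transition state of the hydrogen member, 0.14 e, is more positive than that at the transition state of the amino member, 0.09 e.

B: Does the charge on C2 go along with the barrier here?

A: In this pair the lower barrier in electronic energy at B3LYP-D3/TZVP in the gas phase goes with the less positive charge on C2 at the transition state.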